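`C[C:3]#[N+:6][CH2-:9].C[C:4](CC#N)=[CH2:7]>>C[C:3]1=[N:6][CH2:9][CH2:7][C@@:4]1(C)CC#N`

`C[C:3]#[N+:6][CH2-:9].CCC[C:4](C)=[CH2:7]>>CCC[C@@:4]1(C)[C:3](C)=[N:6][CH2:9][CH2:7]1`

The two reactions drawn here belong to one class: read from left to right, each is a 1,3-dipolar cycloaddition of a nitrile ylide to an alkene.

A single group separates the two structures: the substituent on C4 of the alkene is a cyanomethyl group in the cyanomethyl member and a propyl group in the propyl member. That group stands directly on a reacting atom, C4, which gains a bond in the reaction. In both members C4 also carries a methyl group, and its double bond runs to C7, a terminal methylene carbon. The other reactant is the same nitrile ylide in both members: C3 carries a methyl group and is triply bonded to N6 as drawn, N6 bears the positive formal charge, and C9, a methylene carbon bonded to N6, bears the negative one. Two bonds form in each reaction, C3-C4 and C9-C7. C4-C7 drops to a single bond, C3-N6 drops from a triple to a double bond, and no bond breaks as drawn. Each product is a five-membered cyclic imine with one nitrogen in the ring. The ring atoms run C3, N6, C9, C7, C4 in that order. In the product, C4 is a stereocentre bearing the methyl group and the cyanomethyl or propyl group of its member.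

Both members' barriers are counted from the separated molecules; the barriers are given in electronic energy, in the gas phase; one set of geometries, from B3LYP-D3(BJ)/def2-SVP, serves both levels; two barriers that lie 1.0 kcal/mol or less apart count as too close to call. The barriers at B3LYP/def2-SVP are 11.1 kcal/mol for the cyanomethyl member and 12.9 kcal/mol for the propyl member, a gap of 1.8 kcal/mol with the cyanomethyl member as the lower. At B3LYP-D3(BJ)/def2-SVP the barrier is 2.5 kcal/mol for the cyanomethyl member and 6.0 kcal/mol for the propyl member: the cyanomethyl member has the lower barrier, by 3.5 kcal/mol. Set against B3LYP/def2-SVP, B3LYP-D3(BJ)/def2-SVP moves the cyanomethyl member's barrier by -8.6 kcal/mol and the propyl member's by -6.9 kcal/mol; taken as the propyl member's barrier less the cyanomethyl member's, the gap is +1.8 kcal/mol at B3LYP/def2-SVP and +3.5 kcal/mol at B3LYP-D3(BJ)/def2-SVP, a move of 1.7 kcal/mol. For the 84 pairs counted in this class, which 96 reactions make up, the same change of level moves a barrier by 6.9 kcal/mol in the median and a pair's gap by 0.5 kcal/mol, sizes without sign; eight of ten gaps move by 1.0 kcal/mol or less; where the gap is called at B3LYP/def2-SVP, in 57 pairs, the order holds at B3LYP-D3(BJ)/def2-SVP in 50, turns in none and is too close to call in 7; the class's count takes in this pair too. For a further pair of this class, carry the gap over from B3LYP/def2-SVP to B3LYP-D3(BJ)/def2-SVP unchanged and allow 1.0 kcal/mol, which covers eight cases of ten; a single barrier is another matter: its median move, 6.9 kcal/mol, is at least twice the gap's, 0.5 kcal/mol; none of these numbers says how accurate either level is. The gap of this pair moves by 1.7 kcal/mol, which lies beyond the 1.0 kcal/mol that covers eight cases of ten; the cyanomethyl member has the lower barrier at B3LYP/def2-SVP and at B3LYP-D3(BJ)/def2-SVP alike: the order holds.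

How often such an estimate holds was counted on some computed cases of the class; for further cases it may hold less often.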